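A: In `COC/[N:6]=[CH:4]/[CH:5]=[CH:3]\[CH3:8]>>COC[NH:6]/[CH:4]=[CH:5]\[CH:3]=[CH2:8]` one bond has to be made and one broken: H8-N6 forms and H8-C8 breaks.

B: The hydrogen H8 leaves carbon C8 and ends up on nitrogen N6. What happens along the chain between those two atoms?

A: The drawn structures tell us. C8-C3 rises to a double bond and C5-C4 rises to a double bond. C3-C5 drops to a single bond and C4-N6 drops to a single bond.

A: As drawn, from left to right, this step is a [1,5] sigmatropic shift of hydrogen from a methyl group, cis to the imine carbon and facing the lone pair of nitrogen, to the nitrogen of a 1-azadiene, giving a dienamine.

B: Where does the geometry come from?

A: The saddle point and the minima on both sides were optimised at B3LYP-D3(BJ)/def2-SVP in the gas phase. Every other level here is a single point on those geometries.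

B: Then some questions stay open. How high is the barrier, what reaction energy goes with it, and how far do those numbers differ from one level to another?

A: Take the geometry's own level. The level is B3LYP-D3(BJ)/def2-SVP in the gas phase, the energies are given in electronic energy and a barrier is counted from the reactant at its lowest located minimum, unless something else is named. The hydrogen has to pass a 26.1 kcal/mol barrier at B3LYP-D3(BJ)/def2-SVP in the gas phase, in electronic energy, above the reactant at its lowest located minimum. Between the two ends the calculation finds a reaction energy of 0.3 kcal/mol at B3LYP-D3(BJ)/def2-SVP in the gas phase, in electronic energy, between the reactant and the product, each at its lowest located minimum.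

B: Now change the functional and keep the basis set. What comes out for the barrier?

A: On those geometries the calculation has a 27.4 kcal/mol barrier at ωB97X-D/def2-SVP//B3LYP-D3(BJ)/def2-SVP in the gas phase, in electronic energy, above the reactant at its lowest located minimum. For the two ends it yields a reaction energy of 0.4 kcal/mol at ωB97X-D/def2-SVP//B3LYP-D3(BJ)/def2-SVP in the gas phase, in electronic energy, between the reactant and the product, each at its lowest located minimum.

B: And set against the geometry's own level?

A: From B3LYP-D3(BJ)/def2-SVP to ωB97X-D/def2-SVP//B3LYP-D3(BJ)/def2-SVP the barrier, counted from the reactant at its lowest located minimum, rises by 1.3 kcal/mol; both barriers are in electronic energy in the gas phase.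

B: Next keep that functional and change the basis set. Which numbers come out on those geometries?

A: The barrier comes out as a 29.9 kcal/mol barrier at ωB97X-D/def2-TZVP//B3LYP-D3(BJ)/def2-SVP in the gas phase, in electronic energy, above the reactant at its lowest located minimum. For the two ends the calculation has a reaction energy of 1.0 kcal/mol at ωB97X-D/def2-TZVP//B3LYP-D3(BJ)/def2-SVP in the gas phase, in electronic energy, between the reactant and the product, each at its lowest located minimum.

B: And the shift of that barrier against the geometry's own level?

A: From B3LYP-D3(BJ)/def2-SVP to ωB97X-D/def2-TZVP//B3LYP-D3(BJ)/def2-SVP the barrier, counted from the reactant at its lowest located minimum, rises by 3.8 kcal/mol; both barriers are in electronic energy in the gas phase.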